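A: In `C[C:1](C)=[N+:3](c1c(F)c(F)c(F)c(F)c1F)[BH3-:8]>>C[CH:1](C)[N:3](c1c(F)c(F)c(F)c(F)c1F)[BH2:8]` there is one bond to make and one to break: H8-C1 forms and B8-H8 breaks. As drawn, from left to right, this step is a hydride shift from boron to carbon in the Lewis adduct of a borane and an imine. The step starts from the Lewis adduct of the borane and the imine, and the B-N bond stays; this calculation treats that adduct alone, in the gas phase.

B: What else can we read off the drawing?

A: On the left, C1 bears two methyl groups and a double bond to N3, and N3 also carries the pentafluorophenyl ring and B8. N3 has a positive formal charge and B8 a negative one. On the right both atoms are neutral, and C1-N3 drops to a single bond.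

B: Where were the structures optimised?

A: The saddle point and the minima on both sides were optimised at B3LYP-D3(BJ)/def2-SVP. Every other level here is a single point on those geometries.

B: Then two questions are open. How high is this barrier, and how far does the number differ from level to level?

A: What follows is electronic energy at B3LYP-D3(BJ)/def2-SVP in the gas phase wherever nothing else is named, with each barrier counted from the reactant at its lowest located minimum. Let us take the shifts first, beginning with M06-2X/6-31G(d): in electronic energy in the gas phase, the change from B3LYP-D3(BJ)/def2-SVP to M06-2X/6-31G(d)//B3LYP-D3(BJ)/def2-SVP moves the barrier, counted from the reactant at its lowest located minimum, by 0.5 kcal/mol, which counts as about the same.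

B: And with M06-2X/6-311+G(d,p)?

A: In electronic energy in the gas phase, the change from B3LYP-D3(BJ)/def2-SVP to M06-2X/6-311+G(d,p)//B3LYP-D3(BJ)/def2-SVP moves the barrier, counted from the reactant at its lowest located minimum, by 0.2 kcal/mol, which counts as about the same.

B: What about M06-2X/def2-TZVP?

A: In electronic energy in the gas phase, the change from B3LYP-D3(BJ)/def2-SVP to M06-2X/def2-TZVP//B3LYP-D3(BJ)/def2-SVP moves the barrier, counted from the reactant at its lowest located minimum, by 0.3 kcal/mol, which counts as about the same.

B: Now PBE0-D3(BJ)/def2-SVP.

A: In electronic energy in the gas phase, the change from B3LYP-D3(BJ)/def2-SVP to PBE0-D3(BJ)/def2-SVP//B3LYP-D3(BJ)/def2-SVP moves the barrier, counted from the reactant at its lowest located minimum, by 0.2 kcal/mol, which counts as about the same.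

B: That leaves ωB97M-V/def2-TZVP.

A: In electronic energy in the gas phase, the change from B3LYP-D3(BJ)/def2-SVP to ωB97M-V/def2-TZVP//B3LYP-D3(BJ)/def2-SVP moves the barrier, counted from the reactant at its lowest located minimum, by 1.0 kcal/mol, which counts as about the same.

B: Now the barriers themselves, in that same order. What stands at the level of the geometries?

A: The calculation gives a barrier of 26.7 kcal/mol in electronic energy above the reactant at its lowest located minimum at B3LYP-D3(BJ)/def2-SVP in the gas phase.

B: And the single points?

A: The first is a barrier of 26.2 kcal/mol in electronic energy above the reactant at its lowest located minimum at M06-2X/6-31G(d)//B3LYP-D3(BJ)/def2-SVP in the gas phase. The second is a barrier of 26.5 kcal/mol in electronic energy above the reactant at its lowest located minimum at M06-2X/6-311+G(d,p)//B3LYP-D3(BJ)/def2-SVP in the gas phase. The third is a barrier of 27.0 kcal/mol in electronic energy above the reactant at its lowest located minimum at M06-2X/def2-TZVP//B3LYP-D3(BJ)/def2-SVP in the gas phase. Next comes a barrier of 26.5 kcal/mol in electronic energy above the reactant at its lowest located minimum at PBE0-D3(BJ)/def2-SVP//B3LYP-D3(BJ)/def2-SVP in the gas phase. The last single point yields a barrier of 27.7 kcal/mol in electronic energy above the reactant at its lowest located minimum at ωB97M-V/def2-TZVP//B3LYP-D3(BJ)/def2-SVP in the gas phase.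

B: What separates the two ends of the step, `[BH3-][N+](=C(C)C)c1c(F)c(F)c(F)c(F)c1F` and `BN(c1c(F)c(F)c(F)c(F)c1F)C(C)C`?

A: Taking the levels in the same order, we begin with a reaction energy in electronic energy between the separate, relaxed molecules of the two sides at B3LYP-D3(BJ)/def2-SVP in the gas phase that comes to -27.0 kcal/mol. Then comes a reaction energy in electronic energy between the separate, relaxed molecules of the two sides at M06-2X/6-31G(d)//B3LYP-D3(BJ)/def2-SVP in the gas phase that comes to -29.6 kcal/mol. The next single point yields a reaction energy in electronic energy between the separate, relaxed molecules of the two sides at M06-2X/6-311+G(d,p)//B3LYP-D3(BJ)/def2-SVP in the gas phase that comes to -30.0 kcal/mol. After it stands a reaction energy in electronic energy between the separate, relaxed molecules of the two sides at M06-2X/def2-TZVP//B3LYP-D3(BJ)/def2-SVP in the gas phase that comes to -28.5 kcal/mol. The fifth entry is a reaction energy in electronic energy between the separate, relaxed molecules of the two sides at PBE0-D3(BJ)/def2-SVP//B3LYP-D3(BJ)/def2-SVP in the gas phase that comes to -26.9 kcal/mol. We close with a reaction energy in electronic energy between the separate, relaxed molecules of the two sides at ωB97M-V/def2-TZVP//B3LYP-D3(BJ)/def2-SVP in the gas phase that comes to -27.0 kcal/mol.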